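`N#Cc1ccc(-c2ccccc2[C:2]2=[CH:8][C:5](=[O:9])[C:3](=[O:6])[O:1]2)cc1`

Let us start at the board with the five-membered ring: O1, C2, C8, C5 and C3. C2 carries a phenyl ring, and the neighbouring position of that phenyl ring bears a second ring with the cyano group at its opposite end. C2 is joined by a double bond to C8, which bears the one hydrogen of the five-membered ring. C5 and C3 are adjacent carbonyl carbons, with O9 on C5 and O6 on C3, and C3 is also bonded to the ring oxygen O1.

We write the step out in full: `N#Cc1ccc(-c2ccccc2[C:2]2=[CH:8][C:5](=[O:9])[C:3](=[O:6])[O:1]2)cc1>>N#Cc1ccc(-c2ccccc2[C:2]([CH:8]=[C:5]=[O:9])=[O:1])cc1.[C-:3]#[O+:6]`. As drawn, from left to right, this step is a loss of carbon monoxide from a furan-2,3-dione to an alpha-oxoketene. C3 leaves with O6, so two bonds break, O1-C3 and C3-C5. On the product side we read that O1-C2 rises to a double bond, C5-C8 rises to a double bond, C3-O6 rises to a triple bond, and C8-C2 drops to a single bond.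

The saddle point and the minima on both sides are optimised at B3LYP-D3(BJ)/def2-SVP, and each other level here is a single point on those geometries. So we have three questions for the board. How high is the saddle point above the ring compound? What do the other two levels give on those same geometries? How far does each of them stand from the geometry's own level?

Unless something else is named, an energy here is an electronic energy at B3LYP-D3(BJ)/def2-SVP in the gas phase, and a barrier is counted from the reactant at its lowest located minimum. For this ring opening, the calculation gives a 27.4 kcal/mol barrier in electronic energy above the reactant at its lowest located minimum at B3LYP-D3(BJ)/def2-SVP in the gas phase. Changing the basis set, we write down a 26.2 kcal/mol barrier in electronic energy above the reactant at its lowest located minimum at B3LYP-D3(BJ)/6-31G(d)//B3LYP-D3(BJ)/def2-SVP in the gas phase. Changing the functional and returning to the original basis set, we have a 33.7 kcal/mol barrier in electronic energy above the reactant at its lowest located minimum at PBE0-D3(BJ)/def2-SVP//B3LYP-D3(BJ)/def2-SVP in the gas phase.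

Now we turn to the two sides of the equation. For the ring compound against the ketene and carbon monoxide, we start with a 20.2 kcal/mol reaction energy in electronic energy between the separate, relaxed molecules of the two sides at B3LYP-D3(BJ)/def2-SVP in the gas phase. The next entry on the board is a 19.9 kcal/mol reaction energy in electronic energy between the separate, relaxed molecules of the two sides at B3LYP-D3(BJ)/6-31G(d)//B3LYP-D3(BJ)/def2-SVP in the gas phase. The last entry is a 28.1 kcal/mol reaction energy in electronic energy between the separate, relaxed molecules of the two sides at PBE0-D3(BJ)/def2-SVP//B3LYP-D3(BJ)/def2-SVP in the gas phase.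

Back to the saddle point, and to the distance of each single point from the geometry's own level. We take the change of basis set to begin with: set against B3LYP-D3(BJ)/def2-SVP, B3LYP-D3(BJ)/6-31G(d)//B3LYP-D3(BJ)/def2-SVP lowers the barrier, counted from the reactant at its lowest located minimum, by 1.2 kcal/mol, both in electronic energy in the gas phase. For the change of functional, set against B3LYP-D3(BJ)/def2-SVP, PBE0-D3(BJ)/def2-SVP//B3LYP-D3(BJ)/def2-SVP raises the barrier, counted from the reactant at its lowest located minimum, by 6.3 kcal/mol, both in electronic energy in the gas phase. Outside that comparison, ωB97M-V/def2-TZVP, which benchmarks usually find more accurate, gives this step a barrier of 27.1 kcal/mol and a reaction energy of +12.5 kcal/mol on the same geometries.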